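The bonds to be made and broken stand in the labelled reaction: `C[Se@:1](=[O:6])[CH2:9][CH2:4]CC#N>>C[Se:1][OH:6].N#CC[CH:4]=[CH2:9]`. The step drawn here, read from left to right, is a selenoxide syn elimination. H4-O6 forms, H4-C4 breaks, C9-Se1 breaks and C4-C9 rises to a double bond, all in the same step.

The reactant is one open chain with selenium at one end. As drawn, Se1 is a stereocentre and carries three groups: a methyl group, O6 and the chain through C9. O6 is joined to Se1 by a double bond, is joined to nothing else and has no hydrogen of its own. C9 is a methylene group, bonded to Se1 on one side and to C4 on the other. C4 is a methylene group as well: it holds H4, another hydrogen that stays in place, C9 and a further methylene group. That further methylene group carries the cyano group at the end of the chain. The atoms O6, Se1, C9, C4 and H4 are linked in that order, and the two ends of this run, O6 and H4, are the atoms of the new bond. The methyl group on Se1 and the cyano group carry no changing bond.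

The step gives two molecules. In the selenium product, Se1 keeps its methyl group and has a single bond to O6, and O6 now bears the former H4 as a hydroxyl group. The other product is a nitrile with a new double bond between C4 and C9: C9 is a terminal methylene group, and C4 bears one hydrogen and the methylene group that holds the cyano group.

Counted from the reactant at its lowest located minimum; in this class one molecule passes through the saddle point; all at B3LYP-D3(BJ)/def2-SVP in the gas phase, the geometries and harmonic frequencies too. The energy that vibrations keep at absolute zero, the zero-point energy, differs between starting point and saddle point: that difference is added. The barrier goes from 19.9 kcal/mol in electronic energy to 16.2 kcal/mol with zero-point energy: by -3.7 kcal/mol. 69 reactions counted for the class: a median correction of -3.6 kcal/mol, four in five between -3.9 kcal/mol and -3.3 kcal/mol. A margin of 0.3 kcal/mol around the electronic barrier less 3.6 kcal/mol took in at least four in five of these reactions: keep it for a further reaction. For this reaction the median correction gives 16.3 kcal/mol, the computed barrier 16.2 kcal/mol: a gap of 0.1 kcal/mol, inside the margin. B3LYP-D3(BJ)/def2-SVP puts this step's electronic barrier too low: on the same geometries ωB97M-V/def2-TZVP gives 27.2 kcal/mol.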